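The bonds to be made and broken in `c1coc([C:6]#[CH:7])c1.C[S:3][OH:4]>>C[S@:3](/[CH:7]=[CH:6]/c1ccco1)=[O:4]` are these: C6-H4 forms, C7-S3 forms and O4-H4 breaks, with H4 passing from O4 to C6 as S3 attaches to C7. One molecule is a furan ring with an ethynyl group on the ring carbon next to the ring oxygen. C6 is the inner carbon of the triple bond, joined directly to that ring carbon, and C7 is the terminal carbon, which bears one hydrogen. The other molecule is methanesulfenic acid, in which S3 carries a methyl group and a single bond to O4, and O4 has H4 as its other neighbour. The product is a vinyl sulfoxide. Between C6 and C7 it has a double bond in place of the triple bond; C6 now bears the former H4 beside the furan ring, C7 bears S3 beside its own hydrogen, and S3 carries O4 as a doubly bonded oxygen. S3 and the furan ring are drawn on opposite sides of the new double bond, and the sulfur is drawn with a defined configuration.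

We have computed 43 reactions of this reaction's class ourselves and counted them into a card (a summary in numbers, counted over reactions of one class); as drawn, each of them is a syn addition of a sulfenic acid to an alkyne over five centres, giving the vinyl sulfoxide; without exception they pair a terminal alkyne with methanesulfenic acid or another sulfenic acid; where a reaction has more than one path, the card counts the one that forms the new stereogenic double bond in the (E) form. From one of the card's reactions to the next the group on the triple bond and the group on the sulfur of a sulfenic acid change; nothing else that is drawn differs among them. Electronic energies throughout, at ωB97M-V/def2-TZVP//B3LYP-D3(BJ)/def2-SVP in the gas phase; barriers are measured from the separated molecules. Half of the card's barriers lie under 14.5 kcal/mol, half over it; the middle eight tenths reach from 9.9 kcal/mol to 17.8 kcal/mol. Tried on its own members, each left out in turn, the median of the others misses the calculated barrier by 2.6 kcal/mol on the mean; 42% of these estimates lie within two kcal/mol. For this reaction the estimate, the median of the other members, is 14.6 kcal/mol. Computed, this reaction's barrier comes to 11.6 kcal/mol. Of the card's barriers eight in ten fill a range, and this one lies inside it. Estimate and calculation lie 3.0 kcal/mol apart, the estimate too high; on the mean the card errs by 2.6 kcal/mol, so this miss is about as large. At the saddle point, C6-H4 measures 1.41 Å to 1.57 Å in eight of ten of the card's reactions, 1.49 Å by the card's estimate and 1.54 Å in the calculation; C7-S3 measures 2.28 Å to 2.38 Å in eight of ten of the card's reactions, 2.33 Å by the card's estimate and 2.29 Å in the calculation; O4-H4 measures 1.09 Å to 1.19 Å in eight of ten of the card's reactions, 1.14 Å by the card's estimate and 1.11 Å in the calculation.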